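Which bonds does the step `N#CC[C:9](CC#N)=[S+:8][O-:4].C[C:5]#[C:2]Br>>C[C:5]1=[C:2](Br)[C:9](CC#N)(CC#N)[S:8][O:4]1` make, which does it change, and what does each reacting atom carry on either side?

On the left, `N#CC[C:9](CC#N)=[S+:8][O-:4]` has two cyanomethyl groups on C9, and C9 is double-bonded to S8, which carries a formal positive charge and is bonded in turn to O4, which carries a formal negative charge. Its partner `C[C:5]#[C:2]Br` is an alkyne: C2 carries a bromine atom, C5 carries a methyl group, and a triple bond joins them. As drawn, from left to right, this step is a 1,3-dipolar cycloaddition of a sulfine (a thiocarbonyl oxide) to an alkyne.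

On the right stands `C[C:5]1=[C:2](Br)[C:9](CC#N)(CC#N)[S:8][O:4]1`, one neutral molecule with a five-membered ring that runs C9, S8, O4, C5, C2 and back to C9. Two bonds form. C9-C2 joins the sulfine carbon to the bromine-bearing end of the alkyne, and O4-C5 joins the sulfine oxygen to the methyl-bearing end. C9-S8 drops to a single bond, and C2-C5, triple on the left, is a double bond on the right. The formal charges on S8 and O4 are gone. C9 now has four single bonds: to each cyanomethyl group, to S8 and to C2. S8 has two single bonds, to C9 and O4.

The energies are electronic, in the gas phase; by reaction energy is meant the difference between the separate, relaxed molecules of the two sides; the geometries come from B3LYP-D3(BJ)/def2-SVP and stay the same at both levels. From B3LYP-D3(BJ)/def2-SVP to B3LYP-D3(BJ)/def2-TZVP this step's reaction energy goes from -70.4 kcal/mol to -53.0 kcal/mol: a shift of +17.4 kcal/mol. Among the 679 steps counted for this class, shifts run from +17.7 kcal/mol to +20.7 kcal/mol in eight cases of ten, with a median of +19.0 kcal/mol; among those counted, this step lies under that span. For a further step of this class, its reaction energy at B3LYP-D3(BJ)/def2-SVP plus 19.0 kcal/mol stands for the one at B3LYP-D3(BJ)/def2-TZVP, with a margin of 1.7 kcal/mol, that span's farthest reach from its median; that margin is on the change of level alone. Worked on this step, -70.4 kcal/mol plus 19.0 kcal/mol makes -51.4 kcal/mol; the calculation at B3LYP-D3(BJ)/def2-TZVP has -53.0 kcal/mol; 1.6 kcal/mol apart, inside the margin; since the margin is the span's longer side, a step beyond the end nearer the median can still lie inside it.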